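`c1(F)ccc(cc1)Cc1cc[c:7]([CH:5]CC)c2cc(OC)ccc21.N#C[CH:6]=[CH2:4]`

What barrier and what C5-C4 distance at the saddle point does the step below have? The forecaster could see the structures, the bonds that change, the level, the medium and the question; it could see no number of the calculation.

The step as drawn is `c1(F)ccc(cc1)Cc1cc[c:7]([CH:5]CC)c2cc(OC)ccc21.N#C[CH:6]=[CH2:4]>>c1(Cc2ccc(cc2)F)c2ccc(OC)cc2[c:7]([C@H:5](CC)[CH2:4][CH:6]C#N)cc1`. As drawn, the step is an addition of a carbon radical to an alkene bearing an acceptor group. In the substrate, C5 bears an ethyl group and is bonded to C7 of the fused ring system. In the acrylonitrile, C4 is the methylene end of the double bond and C6 bears the cyano group. One bond forms, C5-C4, and C4-C6 turns into a single bond.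

The forecaster pictured the radical on C5 as delocalised into the ring through C7. It expected much of that stabilisation to be given up as C5 pyramidalised and twisted out of conjugation. That loss should raise the barrier relative to a simple alkyl radical. The forecaster argued that a polar match should help, but that it could not fully offset the lost delocalisation. The forecaster reasoned that contacts between the partners would have to reorganise in part, and that this would add to the barrier. It expected the entropy cost to be small with the partners together, though stiffening of soft modes should add a little. The forecaster assumed that such additions had early transition states. It reasoned that the stabilised radical would push this one somewhat later than for a reactive alkyl radical. The forecaster judged its C5-C4 distance from those two points.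

For the calculation, gas-phase free energy (298 K and 1 atm, Grimme's treatment of low modes) is meant, counted from the two partners' complex. A neural network potential named OrbMol v2 gave energies and geometries.

How high is the step? The computation shows a barrier that comes to 10.8 kcal/mol. The blind guess of 15.0 kcal/mol for the barrier came out 4.2 kcal/mol too high. The overall balance of the step is a reaction energy that comes to -11.6 kcal/mol from start to end of the path. One conformer and arrangement of the partners was followed, and a lower one may exist.

Now the geometry. The alkene bond shows C4-C6 of length 1.33 Å at the reactant end of the path, a C4-C6 distance of 1.37 Å in the transition structure and a C4-C6 distance of 1.49 Å at the product end. The bond between the radical carbon and the ring has C5-C7 measuring 1.39 Å at the reactant end of the path, a C5-C7 distance of 1.44 Å in the transition state and a C5-C7 distance of 1.52 Å in the path's last minimum. The new bond shows C5-C4 of length 1.55 Å at the path's end and a C5-C4 distance of 2.16 Å in the transition state. The forecast of 2.25 Å for C5-C4 turned out 0.09 Å too long. The potential imitates ωB97M-V with def2-TZVPD.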